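Note to self, for later. Reactant end of the path: two molecules side by side, and the whole step written out is `C[c:3]1[n:9][n:4][cH:10][n:5][n:1]1.NC(=O)[CH:11]=[CH2:6]>>C[C@@:3]12[N:9]=[N:4][C@@H:10]([N:5]=[N:1]1)[CH2:6][C@H:11]2C(N)=O`.

The step drawn here, read from left to right, is a Diels-Alder reaction of an azine with an alkene.

The ring partner comes first. It is a six-membered ring of four nitrogens and two carbons, running C3, N9, N4, C10, N5, N1 and back to C3. C3 carries the methyl group and C10 carries a hydrogen. Going round the ring either way, two nitrogens separate these two carbons. The other partner has two alkene carbons: C11 carries the amide group and C6 is the bare methylene end.

Now the right-hand side of the drawing. C3 is bonded to C11 and C10 is bonded to C6, so C3-C11 and C10-C6 are the new bonds. Two bonds form and none break. Everything else is a change of order. C11-C6 drops to a single bond. N1-N5 rises to a double bond, and so does N9-N4. The four ring bonds C3-N1, C3-N9, N5-C10 and N4-C10 each drop to a single bond. The product is a bridged bicycle with C3 and C10 as bridgeheads, each holding four single bonds, and three two-atom bridges between them: N9-N4, N1-N5 and C11-C6. The methyl group and the amide group stay where they are, and no bond inside either one is on the list of changes.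

What is open? How high is the saddle point, and where on the path does it lie? Do C3-C11 and C10-C6 change together or one after the other? How many stages does the path have?

Conventions for everything below: unless something else is named, an energy here is an electronic energy at B3LYP-D3(BJ)/def2-SVP in the gas phase, and a barrier is counted from the complex of the two partners. Also, the bond orders are of Wiberg's kind, in the IAO basis.

Start with the two gaps between carbons, C3-C11 and C10-C6. 4% into the stretch of the path in which the bonds change, the electronic energy at B3LYP-D3(BJ)/def2-SVP in the gas phase stands at 5.7 kcal/mol above the complex of the two partners; C3-C11 is 2.67 Å long (bond order 0.05), C10-C6 is 2.57 Å long (0.07).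

Next place to look: the same two carbon pairs, with the energy beside them.
50% into that stretch the energy stands at 15.6 kcal/mol; C3-C11 is 2.24 Å long (bond order 0.31), C10-C6 is 2.06 Å long (0.41).

At 50% of that stretch the path is not yet at its end: the energy there lies 30.3 kcal/mol above the minimum at the product end of the path. The calculation gives a reaction energy of -14.7 kcal/mol in electronic energy between the minima at the two ends of the path at B3LYP-D3(BJ)/def2-SVP in the gas phase.

Where does the transition state lie? The transition state lies at 52% of the stretch of the path in which the bonds change. Judged by how far the bond changes have come, the transition state is early.

Back to the two new bonds: together, or one after the other? C10-C6 reaches half of its change at 55% of the stretch of the path in which the bonds change, and C3-C11 reaches half of its change at 63% of that stretch.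

And the number of stages? The path has a single stage.

How high is the saddle point, then? Its height comes out as a barrier of 15.6 kcal/mol in electronic energy above the complex of the two partners at B3LYP-D3(BJ)/def2-SVP in the gas phase. Beside it stands a barrier of 17.7 kcal/mol in electronic energy above the complex of the two partners at ωB97M-V/def2-TZVP//B3LYP-D3(BJ)/def2-SVP in the gas phase.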